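On seeing `c1ccc(NC(=O)Cc2ncccc2[C@]([O-:10])([NH2+:4]CCC)OCC(F)(F)F)cc1/C=C/c1scc(n1)C(C)(C)C.c1cc[nH:6][c:8](=[O:7])c1>>[OH:10][C@@]([NH:4]CCC)(OCC(F)(F)F)c1c(nccc1)CC(=O)Nc1cc(ccc1)/C=C/c1scc(C(C)(C)C)n1.c1[n:6][c:8]([OH:7])ccc1`, the forecaster thought of the charges on the adduct before anything else. The step is a proton relay through 2-pyridone which converts a zwitterionic tetrahedral adduct into the neutral one.

The drawing shows a formal plus charge on N4 and a formal minus charge on O10, and both atoms stand on the same carbon. That carbon also bears the trifluoroethoxy group and a pyridine ring. The pyridone carries H6 on its ring nitrogen N6 and has O7 as its carbonyl oxygen. Two bonds form, O10-H6 and H4-O7, and two break, N4-H4 and N6-H6. In the products no formal charge remains, O10 bears the former H6, and O7 bears the former H4.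

The forecaster judged the charge-separated adduct very unstable in the gas phase. It reasoned that the alkoxide oxygen O10 would be extremely basic and that the ammonium next to it would be strongly acidic. The forecaster concluded that neutralizing the charges should release a great deal of energy, and that this release should outweigh the cost of turning the pyridone into the hydroxypyridine tautomer. The forecaster inferred a strongly downhill step, and it expected a barrier kept down by that release.

The forecaster pictured the two proton moves as concerted but uneven. It reasoned that the alkoxide would be the strongest driving partner, so H6 should lead. At the saddle point O10-H6 would be long compared with a normal hydroxyl bond. The forecaster expected H4 to lag. It assumed that the ammonium proton need leave only once O7 had gained basicity from developing pyridonate character, and it expected N4-H4 to stay close to its normal length.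

The source of both energies and geometries is OrbMol v2, which is a neural network potential. The measure is gas-phase electronic energy, from the minimum at the start of the path; at the start of the path the molecules lie together as one complex.

Take the energy of the step as a whole. The calculation places it at a -1.3 kcal/mol reaction energy between the two end minima, where the products remain together as one complex. At this level, and between these minima, the step is less downhill than the forecaster expected. Then comes the climb, with a barrier that comes to 4.8 kcal/mol. The blind guess of 2.5 kcal/mol for the barrier lies 2.3 kcal/mol under the calculated value. Only one starting conformer and arrangement of the partners was followed.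

Now the proton on the pyridone. Here the structures show N6-H6 at 1.05 Å at the start of the path and N6-H6 measuring 1.35 Å in the transition state. Its new partner O10 appears with an O10-H6 length of 1.15 Å at the saddle. The forecast of 1.25 Å for O10-H6 is 0.10 Å longer than the calculated value. The product structure has O10-H6 measuring 1.00 Å at the end of the path.

How far have these bonds changed? Bond orders are Wiberg's, by GFN2-xTB. That scale gives O10-H6 with a bond order of 0.51 at the transition state, beside N6-H6 with a bond order of 0.35. For the carbon-oxygen bond of the pyridone there is O7-C8 with a bond order of 1.39.

The ammonium proton comes next. Its new bond to O7 appears with an H4-O7 separation of 1.43 Å at the transition state, and the bond order scale gives H4-O7 with a bond order of 0.23. O10-H6 at the saddle point, 1.15 Å, is shorter than H4-O7, 1.43 Å. The product structure has H4-O7 of length 1.00 Å at the end of the path.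

The remaining bond is the one on the ammonium nitrogen, which carries N4-H4 with a bond order of 0.65 in the transition structure. Its lengths appear as N4-H4 measuring 1.05 Å at the start of the path and N4-H4 measuring 1.12 Å in the transition structure. The forecast of 1.12 Å for N4-H4 is exactly the calculated value. The potential imitates ωB97M-V/def2-TZVPD. To agree with DFT on steps of this kind, the energy of the saddle point was lowered by three tenths of a kcal/mol. Electronic energies contain no zero-point energy, while a hydrogen moves in this step. Not drawn is a hydrogen bond at the start and at the saddle point, from a hydrogen on nitrogen of the substrate to a carbonyl oxygen of the substrate.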